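`CC(C)(C)[S@:2](=O)[O:4][CH2:6][C:3](C)=[CH2:5]`

S2 carries a tert-butyl group and a doubly bonded oxygen, and a single bond joins it to O4. O4 is bonded to the methylene carbon C6. C6 is attached to C3, which bears a methyl group and a double bond to the terminal methylene carbon C5. The reaction as drawn is `CC(C)(C)[S@:2](=O)[O:4][CH2:6][C:3](C)=[CH2:5]>>CC(C)(C)[S:2](=O)([CH2:5][C:3](C)=[CH2:6])=[O:4]`.

As drawn, from left to right, this step is a [2,3] rearrangement of an allyl sulfinate to an allyl sulfone.

Read from the drawing, the new bond C5-S2 forms and C6-O4 breaks. C5-C3 drops to a single bond, C3-C6 rises to a double bond, and O4-S2 rises to a double bond. In the computed transition state the reacting atoms form a ring of five atoms.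

How high is the barrier of this step? Does one number answer that, or does the answer move with the kind of energy? From which zero does the count start? And where does the step end?

The answer begins with a convention: energies are given in electronic energy at ωB97M-V/def2-TZVP//B3LYP-D3(BJ)/def2-SVP in the gas phase and a barrier is counted from the reactant at its lowest located minimum, unless something else is named. For the bare electronic energy, the calculation gives a 37.1 kcal/mol barrier in electronic energy above the reactant at its lowest located minimum at ωB97M-V/def2-TZVP//B3LYP-D3(BJ)/def2-SVP in the gas phase.

What happens once the vibrations enter? Zero-point energy is the next kind of energy to place. The step then has a 35.6 kcal/mol barrier in electronic energy with zero-point energy above the reactant at its lowest located minimum at ωB97M-V/def2-TZVP//B3LYP-D3(BJ)/def2-SVP in the gas phase. Enthalpy comes after it, and the computed value is a 35.5 kcal/mol barrier in enthalpy above the reactant at its lowest located minimum at ωB97M-V/def2-TZVP//B3LYP-D3(BJ)/def2-SVP in the gas phase.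

What does free energy make of the same saddle point? The harmonic treatment yields a 36.2 kcal/mol barrier in free energy (harmonic, 1 atm) above the reactant at its lowest located minimum at ωB97M-V/def2-TZVP//B3LYP-D3(BJ)/def2-SVP in the gas phase. Seen as a shift, the barrier, counted from the reactant at its lowest located minimum, moves by 0.9 kcal/mol when free energy (harmonic, 1 atm) takes the place of electronic energy at B3LYP-D3(BJ)/def2-SVP in the gas phase: the two values count as about the same.

How do the softest vibrations enter? The treatment of low modes after Grimme gives each vibration an entropy between that of a harmonic oscillator and that of a free rotor, closer to the rotor the softer the vibration, while zero-point energy and enthalpy stay harmonic. That treatment arrives at a 35.9 kcal/mol barrier in free energy (low modes after Grimme, 1 atm) above the reactant at its lowest located minimum at ωB97M-V/def2-TZVP//B3LYP-D3(BJ)/def2-SVP in the gas phase. As a shift, the barrier, counted from the reactant at its lowest located minimum, falls by 1.2 kcal/mol when free energy (low modes after Grimme, 1 atm) takes the place of electronic energy at B3LYP-D3(BJ)/def2-SVP in the gas phase.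

Does the standard state touch these numbers? The harmonic free energy, taken at the other standard state, stands at a 36.2 kcal/mol barrier in free energy (harmonic, 1 M) above the reactant at its lowest located minimum at ωB97M-V/def2-TZVP//B3LYP-D3(BJ)/def2-SVP in the gas phase. With the low modes after Grimme, the same standard state gives a 35.9 kcal/mol barrier in free energy (low modes after Grimme, 1 M) above the reactant at its lowest located minimum at ωB97M-V/def2-TZVP//B3LYP-D3(BJ)/def2-SVP in the gas phase.

From where is the barrier counted? One molecule reacts here, so no separated partners enter the count. Every barrier so far starts from the reactant at its lowest located minimum. The path has a starting point of its own, the minimum at its reactant end. From that zero the calculation reaches a 37.1 kcal/mol barrier in electronic energy above the minimum at the reactant end of the path at ωB97M-V/def2-TZVP//B3LYP-D3(BJ)/def2-SVP in the gas phase.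

Where does the step lead? The step has a reaction energy that comes to 3.9 kcal/mol in electronic energy between the minima at the two ends of the path at B3LYP-D3(BJ)/def2-SVP in the gas phase. The path shows a reaction energy that comes to -10.0 kcal/mol in electronic energy between the minima at the two ends of the path at ωB97M-V/def2-TZVP//B3LYP-D3(BJ)/def2-SVP in the gas phase.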